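Notes for later, one step, reaction as drawn: `c1(c(cc(c2c1oc([CH:7]=[O:8])c2C)OC)OC)C#N.C1CC[C:2]([N:9]2[C@@H](CCC2)[C:5](=O)[OH:3])=[CH:6]C1>>c1(C#N)c(cc(c2c1oc(c2C)[C@H:7]([OH:8])[C@H:6]1/[C:2](CCCC1)=[N+:9]1\CCC[C@H]1[C:5](=O)[O-:3])OC)OC`.

The forecaster thought of the carboxylic acid as an internal general acid inside a cyclic arrangement. In kind, the step is an addition of a proline enamine to an aldehyde.

Reading the drawing: in the substrate, C7 and O8 make up the aldehyde group on the furan ring. In the cyclohexanone proline enamine, N9 is bonded to C2, C2 and C6 share the double bond, and H3 sits on O3 of the acid group around C5. Going to the product, C7-C6 forms, O8-H3 forms and H3-O3 breaks. C2-C6 turns into a single bond, N9-C2 rises to a double bond and C7-O8 becomes single. The drawn product has a positive charge on N9 and a negative charge on O3.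

The forecaster reasoned that charge separation would be costly and that a free alkoxide could not survive. It reasoned that the proton transfer would need close synchrony with C7-C6 formation. The forecaster argued that O8 would become strongly basic as C7 pyramidalised and that O8 would pull H3 across. The forecaster expected H3-O3 to be stretched well beyond a normal hydroxyl length. The forecaster reasoned that the basicity of the developing alkoxide would make O8-H3 the shorter of the two at the saddle point.

For the height, the forecaster judged that the benzofuran with its two methoxy groups would lower the aldehyde's electrophilicity. It reasoned that the cyano group would offset part of this, and that the aldehyde would be about as reactive as an ordinary aromatic one or slightly less so. It reasoned that bound partners would make the entropy penalty a small addition to the electronic barrier. The forecaster pictured the free-energy barrier as that electronic part plus the penalty.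

Over to the calculation. Both energies and geometries come from OrbMol v2, a neural network potential. Barriers count from the complex of the two partners, as gas-phase free energy (low modes treated after Grimme, at 298 K and 1 atm), where nothing else is named.

The step comes out with a 13.6 kcal/mol barrier. The blind forecast of 14.0 kcal/mol for the barrier came out 0.4 kcal/mol too high. The other energy to note is a reaction energy that comes to 5.8 kcal/mol from start to end of the path. One initial conformer underlies the barrier.

Wiberg bond orders were taken from GFN2-xTB. On the enamine side the saddle point shows a bond order of 1.28 for C2-C6 at the saddle point and a bond order of 1.41 for N9-C2. On the substrate side it shows a bond order of 0.49 for C7-C6 and a bond order of 1.35 for C7-O8. In the acid group the figure is a bond order of 1.26 for O3-C5. For the proton the saddle point shows a bond order of 0.62 for H3-O3 and a bond order of 0.21 for O8-H3.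

Lengths next. The new carbon-carbon bond measures a C7-C6 distance of 1.92 Å in the transition state and a C7-C6 distance of 1.59 Å at the product end. The proton's old bond measures an H3-O3 distance of 0.98 Å at the start of the path and an H3-O3 distance of 1.06 Å at the saddle point. The guess of 1.24 Å for H3-O3 proved 0.18 Å too long. The proton's new bond comes to an O8-H3 distance of 1.00 Å at the end of the path. H3-O3 at the saddle, 1.06 Å, is shorter than O8-H3, 1.41 Å. The blind forecast of 1.18 Å for O8-H3 in the transition structure ended up 0.23 Å too short. The potential approximates ωB97M-V in def2-TZVPD. The energy of the saddle point was lowered by three tenths of a kcal/mol, to match DFT on steps of this kind.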